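`c1ccc([CH:8]=[N+:5]=[N-:4])cc1.FC(F)[C:6]#[CH:3]`

What sits on the reacting atoms? A phenyl ring and a hydrogen sit on C8, which is joined to N5 and through it to the terminal N4. On the alkyne, C6 carries the difluoromethyl group and C3 carries only hydrogen.

What is drawn? The step is `c1ccc([CH:8]=[N+:5]=[N-:4])cc1.FC(F)[C:6]#[CH:3]>>FC(F)[C:6]1=[CH:3][C@@H:8](c2ccccc2)[N:5]=[N:4]1`. Two new bonds form, C8-C3 and N4-C6, while C8-N5 drops to a single bond and C3-C6 drops from a triple to a double bond. The drawn product holds a ring of five atoms.

As drawn, from left to right, this step is a 1,3-dipolar cycloaddition of a diazo compound to an alkyne.

What would one estimate from these structures alone? The forecaster reasoned that the fluorinated substituent made the alkyne a reasonably activated partner. It argued that conjugation of the phenyl group with the diazo unit would raise the barrier slightly. The forecaster expected a narrower frontier orbital gap to offset part of that rise.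

For the overall energy, the forecaster reasoned that replacing pi bonds with two new sigma bonds would release energy. It judged the second pi bond of the alkyne weak beside those sigma bonds. It thought the product ring would keep some stabilisation from its conjugated double bonds. The forecaster expected a cost from losing the conjugation between the phenyl group and the diazo unit.

How high is the climb? The energies need a convention: energies are given in electronic energy at ωB97M-V/def2-TZVP//B3LYP-D3(BJ)/def2-SVP in the gas phase, unless something else is named, and a barrier is counted from the separated molecules. The calculation gives a 12.4 kcal/mol barrier in electronic energy above the separated molecules at ωB97M-V/def2-TZVP//B3LYP-D3(BJ)/def2-SVP in the gas phase. The blind forecast of 12.0 kcal/mol for the barrier in electronic energy above the separated molecules at ωB97M-V/def2-TZVP//B3LYP-D3(BJ)/def2-SVP in the gas phase came out 0.4 kcal/mol too low, which counts as a hit.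

What happens to this number as the kind of energy changes? The series starts with a 13.3 kcal/mol barrier in electronic energy with zero-point energy above the separated molecules at ωB97M-V/def2-TZVP//B3LYP-D3(BJ)/def2-SVP in the gas phase. Next comes a 13.0 kcal/mol barrier in enthalpy above the separated molecules at ωB97M-V/def2-TZVP//B3LYP-D3(BJ)/def2-SVP in the gas phase. Free energy then enters with a 25.1 kcal/mol barrier in free energy (harmonic, 1 atm) above the separated molecules at ωB97M-V/def2-TZVP//B3LYP-D3(BJ)/def2-SVP in the gas phase.

How are the soft vibrations treated? In the treatment of low modes after Grimme, each vibration's entropy lies between that of a harmonic oscillator and that of a free rotor, the softer the vibration the closer to the rotor, while zero-point energy and enthalpy stay harmonic. This treatment gives a 26.5 kcal/mol barrier in free energy (low modes after Grimme, 1 atm) above the separated molecules at ωB97M-V/def2-TZVP//B3LYP-D3(BJ)/def2-SVP in the gas phase.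

What does the standard state do? The harmonic treatment gives a 23.2 kcal/mol barrier in free energy (harmonic, 1 M) above the separated molecules at ωB97M-V/def2-TZVP//B3LYP-D3(BJ)/def2-SVP in the gas phase. The low-mode treatment gives a 24.6 kcal/mol barrier in free energy (low modes after Grimme, 1 M) above the separated molecules at ωB97M-V/def2-TZVP//B3LYP-D3(BJ)/def2-SVP in the gas phase.

Where does the step lead? The path shows a reaction energy in electronic energy between the minima at the two ends of the path at ωB97M-V/def2-TZVP//B3LYP-D3(BJ)/def2-SVP in the gas phase that comes to -52.0 kcal/mol. The geometry calculation has a reaction energy in electronic energy between the minima at the two ends of the path at B3LYP-D3(BJ)/def2-SVP in the gas phase that comes to -45.9 kcal/mol. The two sides show a reaction energy in electronic energy between the separate, relaxed molecules of the two sides at ωB97M-V/def2-TZVP//B3LYP-D3(BJ)/def2-SVP in the gas phase that comes to -56.4 kcal/mol. The blind forecast of -52.0 kcal/mol for the reaction energy in electronic energy between the separate, relaxed molecules of the two sides at ωB97M-V/def2-TZVP//B3LYP-D3(BJ)/def2-SVP in the gas phase came out 4.4 kcal/mol too high.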